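`[CH:5]#[N+:7][O-:1].O=C1CCC[CH:4]=[C:3]1Cl`

Chlorine sits on C3 of `O=C1CCC[CH:4]=[C:3]1Cl`, and the carbonyl carbon is the ring neighbour of C3 on the side away from the double bond. At the other end of that double bond, C4 carries one hydrogen and is joined to a ring methylene. The molecule is a ketone in a six-membered ring: the carbonyl carbon, the two doubly bonded carbons and three methylene groups. The partner `[CH:5]#[N+:7][O-:1]` is a linear chain of three heavy atoms. In it, C5 carries a single hydrogen and is joined by a triple bond to N7, which bears a formal positive charge, while O1, at the end of the chain, bears a formal negative charge.

The step drawn is `[CH:5]#[N+:7][O-:1].O=C1CCC[CH:4]=[C:3]1Cl>>O=C1CCC[C@@H:4]2[CH:5]=[N:7][O:1][C@:3]12Cl`. At C4 the carbon end of the chain attaches, as the new bond C5-C4 forms, and at C3 the oxygen end attaches, as the new bond O1-C3 forms. In the same step C4-C3 drops to a single bond and C5-N7 drops to a double bond. The formal charges on N7 and O1 are absent from the product as drawn.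

The product is `O=C1CCC[C@@H:4]2[CH:5]=[N:7][O:1][C@:3]12Cl`, a bicycle in which two rings share the bond between C3 and C4. The new ring holds five atoms, which run in the order C3, O1, N7, C5, C4. Chlorine remains on C3, whose four neighbours are now chlorine, O1, C4 and the carbonyl carbon. The hydrogen remains on C4, whose neighbours are C3, C5 and the ring methylene. C5 retains its hydrogen. The ketone and the three methylene groups stand in the six-membered ring as they did in the starting ketone.

A card of this reaction's class is counted over 51 reactions that we have computed ourselves, each with a path that joins its two ends; each is, as drawn, a 1,3-dipolar cycloaddition of a nitrile oxide to an alkene; all of them pair a nitrile oxide with a cyclic enone, and vary in the group on the nitrile oxide's carbon and in the group on the double-bond carbon beside the carbonyl carbon of the cyclohexenone. A barrier counts from the separated molecules; all energies are electronic, at ωB97M-V/def2-TZVP//B3LYP-D3(BJ)/def2-SVP in the gas phase. From 8.6 kcal/mol to 14.5 kcal/mol run the middle eight tenths of the card's barriers; the median of all is 12.2 kcal/mol. As an estimate for a member left out, the median of the others has a mean absolute error of 2.0 kcal/mol; for 57% of the members it lies within two kcal/mol. For this reaction the estimate, the median of the other members, is 12.1 kcal/mol. Its calculated barrier is 14.7 kcal/mol. This barrier lies over the upper end of the span in which eight of ten of the card's barriers lie. The estimate is 2.6 kcal/mol too low; this miss is larger than the card's mean error, 2.0 kcal/mol. At the saddle point, for C5-C4 the card's middle eight tenths run from 2.12 Å to 2.28 Å, the card's estimate is 2.21 Å, the calculated length 2.09 Å; for O1-C3 the card's middle eight tenths run from 2.20 Å to 2.56 Å, the card's estimate is 2.31 Å, the calculated length 2.53 Å. Judged by how far the bond changes have come, the transition state is early.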